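Start with the groups on the reacting atoms, as the reaction draws them: `CCC(=O)[N-:1][N+:9](C)=[CH2:6].c1csc([C:5]#[CH:7])c1>>CCC(=O)[N:1]1[N:9](C)[CH2:6][CH:7]=[C:5]1c1cccs1`. The step drawn here, read from left to right, is a 1,3-dipolar cycloaddition of an azomethine imine to an alkyne. What sits at the two nitrogens of the azomethine imine, `CCC(=O)[N-:1][N+:9](C)=[CH2:6]`? N1 carries the formal negative charge and a propanoyl group, bonded through its carbonyl carbon. Its neighbour N9 carries the formal positive charge and a methyl group, and it is double-bonded to C6, a methylene carbon with two hydrogens. And the alkyne, `c1csc([C:5]#[CH:7])c1`? At one end, C5 bears a thiophene ring, joined at the ring carbon next to sulfur; at the other end, C7 bears one hydrogen. Which bonds have to change to link these two molecules? You need two new bonds: C6-C7 forms at one end of the alkyne, and N1-C5 forms at the other. C6-N9 drops to a single bond. C7-C5, a triple bond in the alkyne, is a double bond in the product. Now read that product, `CCC(=O)[N:1]1[N:9](C)[CH2:6][CH:7]=[C:5]1c1cccs1`: its ring has five members, N1, N9, C6, C7 and C5 in that order. Where do the formal charges stand there? Nowhere: N1 and N9 are both drawn neutral. What does C5 carry now? You find three neighbours on it: N1, C7 and the thiophene ring.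

The level is B3LYP-D3(BJ)/def2-SVP throughout, and the kind of energy is electronic; the zero of every barrier is the separated molecules; the structures are the gas-phase ones throughout, and a solvent model is laid on them in single-point calculations. This step has a barrier of 6.7 kcal/mol in a conductor-like polarizable continuum model of acetonitrile and one of 6.3 kcal/mol in the SMD (solvation model based on density) continuum model of acetonitrile: the change of model shifts the barrier by -0.4 kcal/mol. Across the 207 steps counted in this class, this change of model moves the barrier by -0.7 kcal/mol in the median; -1.3 kcal/mol to -0.3 kcal/mol covers eight of ten steps; this step is one of the counted; it lies within that span. As for a further step of this class, to get the barrier in the SMD model of acetonitrile, take 0.7 kcal/mol off the one in the conductor-like model of acetonitrile; the margin that goes with the estimate is 0.6 kcal/mol (so far does the span reach from its median); the margin tells how well the one model's barrier can stand in for the other's, nothing on either model's accuracy; the margin of this class is larger than half of its median shift (0.6 kcal/mol against 0.7 kcal/mol): in eight of ten counted steps the barrier shifts the same way, by -1.3 kcal/mol at one end and -0.3 kcal/mol at the other. Carried out on this step, the rule gives 6.7 kcal/mol less 0.7 kcal/mol, that is 6.0 kcal/mol; computed in the SMD model of acetonitrile, the barrier is 6.3 kcal/mol, and that leaves 0.3 kcal/mol, inside the margin; with nothing taken off the gap would be 0.4 kcal/mol. On the same geometries the more reliable ωB97M-V/def2-TZVP puts this step's gas-phase barrier 7.0 kcal/mol higher than B3LYP-D3(BJ)/def2-SVP does.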